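Bonds to make and break in `COC/[CH:5]=[CH:2]\[CH2:9][O:1][C:3]#[N:6]>>COC[C@H:5]([CH:2]=[CH2:9])[N:6]=[C:3]=[O:1]`: N6-C5 forms and O1-C9 breaks. The reactant is an open-chain cyanate. O1 links the cyano carbon C3, triple-bonded to N6, to the methylene carbon C9, which carries two hydrogens and sits on C2. C2 is double-bonded to C5, and each of these two alkene carbons has one hydrogen. C5 also carries a methoxymethyl group. Along the chain, C3-O1 rises to a double bond, C9-C2 rises to a double bond, C2-C5 drops to a single bond, and N6-C3 goes from triple to double. At the transition state O1, C3, N6, C5, C2 and C9 make up a ring of six atoms. New in the product, an isocyanate, are the cumulated nitrogen-carbon-oxygen unit, attached through N6 to C5, and a terminal alkene between C2 and C9. C5 now bears N6, the vinyl carbon C2, the methoxymethyl group and a hydrogen, and is a stereocentre as drawn.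

This reaction's class has a card (a summary in numbers, counted over reactions of one class), which rests on 47 reactions of our own computing; each is, as drawn, a [3,3]-sigmatropic rearrangement of an allylic cyanate or thiocyanate to an isocyanate or isothiocyanate; these reactions all start from an allyl cyanate. From member to member of the card the (Z) group on the end carbon of the allyl part of the cyanate changes; as drawn they differ in nothing else. Measured from the minimum at the reactant end of the path, every barrier here is an electronic energy at ωB97M-V/def2-TZVP//B3LYP-D3(BJ)/def2-SVP in the gas phase. The card's barriers: median 18.9 kcal/mol; eight in ten from 13.8 kcal/mol to 21.0 kcal/mol. The card's test on itself: each member is left out in turn and given the median of the others; the mean absolute error is 1.7 kcal/mol, and 70% of the estimates lie within two kcal/mol. For this reaction the estimate, the median of the other members, is 18.9 kcal/mol. The barrier that the calculation finds for this reaction is 18.9 kcal/mol. This reaction's barrier falls inside the span of eight of ten of the card's barriers. Estimate and calculation agree to the tenth, where the card's mean error is 1.7 kcal/mol. At the saddle point, N6-C5: between 2.42 Å and 2.66 Å in eight of ten of the card's reactions, 2.52 Å by the card's estimate, 2.44 Å in the calculation; O1-C9: between 2.02 Å and 2.08 Å in eight of ten of the card's reactions, 2.04 Å by the card's estimate, 2.01 Å in the calculation.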